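`N#C[C:5]1=[CH:1][CH:2]=[CH:3]CC1.O=[N+]([O-])[C:4]#[C:9]C(F)(F)F`

Ring first: six atoms carry the changing bonds, C5, C1, C2 and C3 from one partner, C4 and C9 from the other. The step as drawn: `N#C[C:5]1=[CH:1][CH:2]=[CH:3]CC1.O=[N+]([O-])[C:4]#[C:9]C(F)(F)F>>N#C[C@:5]12CC[C@H:3]([CH:2]=[CH:1]1)[C:9](C(F)(F)F)=[C:4]2[N+](=O)[O-]`.

Reading the structures, left side. The cyclic partner holds two double bonds, C5-C1 and C2-C3, joined by C1-C2, and two methylene carbons close its six-membered ring. C5 carries the cyano group. In the other partner C4-C9 is the triple bond, with the nitro group on C4 and the trifluoromethyl group on C9.

Now the right side. Two bonds form: C5-C4 and C3-C9. C5-C1 and C2-C3 each drop to a single bond, and C1-C2 rises to a double bond. C4-C9 goes from triple to double as drawn. C5 and C3 end up linked by three bridges: the two methylene carbons, the pair C1 and C2, and the pair C4 and C9.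

The step drawn here, read from left to right, is a Diels-Alder reaction with an alkyne as the dienophile.

Open questions for this saddle point. How high is it above the two separated molecules? How much does that number move with the method, geometries held fixed? What does a continuum solvent do to it? Where does the product end up relative to the start?

Convention for these notes: energies are given in electronic energy at ωB97M-V/def2-TZVP//B3LYP-D3(BJ)/def2-SVP in the gas phase, unless something else is named, and a barrier is counted from the separated molecules.

For the climb to the saddle point, the calculation arrives at a barrier in electronic energy above the separated molecules at ωB97M-V/def2-TZVP//B3LYP-D3(BJ)/def2-SVP in the gas phase that comes to 11.3 kcal/mol.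

Now swap the method: the barrier in electronic energy above the separated molecules in the gas phase, always with the saddle point and the minima on both sides as optimised at B3LYP-D3(BJ)/def2-SVP, comes to 4.1 kcal/mol at B3LYP-D3(BJ)/def2-SVP, 11.1 kcal/mol at M06-2X/def2-TZVP, 11.0 kcal/mol at ωB97X-D/6-311+G(d,p) and 11.3 kcal/mol at ωB97M-V/def2-TZVP.

Two shifts against the geometry's own level go in the notes as well. Set against B3LYP-D3(BJ)/def2-SVP, M06-2X/def2-TZVP//B3LYP-D3(BJ)/def2-SVP raises the barrier, counted from the separated molecules, by 7.0 kcal/mol, both in electronic energy in the gas phase. Next, set against B3LYP-D3(BJ)/def2-SVP, ωB97X-D/6-311+G(d,p)//B3LYP-D3(BJ)/def2-SVP raises the barrier, counted from the separated molecules, by 6.9 kcal/mol, both in electronic energy in the gas phase.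

Solvent comes last, two solvents with two continuum models each. Starting with the polar one, the barrier, counted from the separated molecules, falls by 1.4 kcal/mol on the way from the gas phase into a conductor-like polarizable continuum model of acetonitrile, at B3LYP-D3(BJ)/def2-SVP, in electronic energy. With its other model, the barrier, counted from the separated molecules, falls by 1.3 kcal/mol on the way from the gas phase into the SMD (solvation model based on density) continuum model of acetonitrile, at B3LYP-D3(BJ)/def2-SVP, in electronic energy. Then the second solvent: the barrier, counted from the separated molecules, moves by 0.6 kcal/mol, which counts as about the same, on the way from the gas phase into a conductor-like polarizable continuum model of toluene, at B3LYP-D3(BJ)/def2-SVP, in electronic energy. And with the remaining model, the barrier, counted from the separated molecules, moves by 0.8 kcal/mol, which counts as about the same, on the way from the gas phase into the SMD (solvation model based on density) continuum model of toluene, at B3LYP-D3(BJ)/def2-SVP, in electronic energy.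

Last question, the end of the path. The step has a reaction energy in electronic energy between the minima at the two ends of the path at ωB97M-V/def2-TZVP//B3LYP-D3(BJ)/def2-SVP in the gas phase that comes to -60.8 kcal/mol. It shows a reaction energy in electronic energy between the minima at the two ends of the path at B3LYP-D3(BJ)/def2-SVP in the gas phase that comes to -55.1 kcal/mol.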